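Picture what the forecaster thought on first seeing `[H]/N=[C:3](\[OH:8])[C:1](C)(C)[C:6](N)=O`: the forecaster pictured a hydroxyl oxygen handed across a small loop of atoms. Read the drawing yourself before we go on. O8 is the hydroxyl oxygen on C3, the carbon that also carries the imine nitrogen. C3 is joined to C1, the quaternary carbon with two methyl groups, and C1 is joined to C6, the carbon of the amide group. On the product side you find `C[C:1](C)=[C:3]=N` and `N[C:6](=O)[OH:8]`. What has to happen? C6-O8 forms, C1-C6 breaks, C3-O8 breaks, and the molecule falls into two fragments.

The forecaster reasoned that a loop this small would give poor orbital overlap and would make the migration costly. It reasoned that C1-C6 should be hard to cut, since it pictured a plain single bond with no conjugation to weaken it. The forecaster thought that some features would soften the cost. The methyl groups on C1 were expected to stabilise the developing cumulated carbon. The amide carbon was expected to attract the approaching oxygen, and the amino group and carbonyl oxygen on C6 should stabilise the emerging acid. The forecaster argued that the nitrogen on C3 would help the oxygen to leave. Even so, the forecaster concluded that the barrier would be high, since it reasoned that two sigma bonds would be traded for one sigma bond and one pi bond. For the geometry, both bonds to oxygen were expected to be caught midway. The forming bond was guessed to be the longer of the two, since the forecaster thought that the carbon-carbon cleavage would trail the oxygen's approach. The saddle point was expected to lie in the middle of the path.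

Now to the calculation, and we begin with geometry. The reacting atoms C1, C3, O8 and C6 form a ring of four atoms at the saddle point, which carries a single imaginary frequency of 523i cm-1. Where is the oxygen? Take its new partner: the optimised structure has C6-O8 measuring 1.62 Å at the transition state, on the way to C6-O8 measuring 1.36 Å at the product end of the path. The blind forecast of 1.95 Å for C6-O8 at the transition state is 0.33 Å longer than the calculated value. And its old partner? You start with C3-O8 measuring 1.34 Å at the reactant end of the path, and the saddle point shows C3-O8 measuring 2.10 Å at the transition state. For this distance, the forecast of 1.85 Å for C3-O8 is 0.25 Å shorter than the calculated value. The carbon-carbon bond goes from C1-C6 measuring 1.54 Å at the reactant end of the path to C1-C6 measuring 1.74 Å at the transition state.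

How far has each bond come? A word on the measure: bond orders are Wiberg bond orders in the IAO basis and charges are IAO charges, at B3LYP-D3(BJ)/def2-SVP. By that measure, C3-O8 has made 79% of its change in bond order at the transition state, while C6-O8 has made 60% of its change in bond order. For the carbon-carbon bond, C1-C6 has made 32% of its change in bond order. You can also follow O8 itself, which carries -0.49 e on O8 at the reactant end of the path and -0.62 e on O8 at the transition state. As for the sequence, along the path C1-C6 lags behind C3-O8, and along the path C6-O8 changes before C1-C6. The motion at the saddle point tells you which stretch is at work: of the stretching of the three forming and breaking bonds in the imaginary mode, C3-O8 makes up 44%. Averaging over the bonds, the three forming and breaking bonds have made 57% of their change in bond order on average at the transition state. On the place of the saddle point along the path: the blind forecast that the transition state would be central holds: the transition state is central.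

What does all this cost? The convention comes before the energies: barriers are counted from the minimum at the reactant end of the path; unless something else is named they are given in electronic energy, in the gas phase, at ωB97M-V/def2-TZVP//B3LYP-D3(BJ)/def2-SVP. The two fragments lie at a reaction energy of 27.1 kcal/mol in electronic energy between the minima at the two ends of the path at ωB97M-V/def2-TZVP//B3LYP-D3(BJ)/def2-SVP in the gas phase. Two other functionals were tried on the same geometries; one yields a barrier of 83.2 kcal/mol in electronic energy above the minimum at the reactant end of the path at B3LYP-D3(BJ)/def2-SVP in the gas phase. The other yields a barrier of 83.2 kcal/mol in electronic energy above the minimum at the reactant end of the path at M06-2X/def2-TZVP//B3LYP-D3(BJ)/def2-SVP in the gas phase. The reference value for the climb is a barrier of 81.9 kcal/mol in electronic energy above the minimum at the reactant end of the path at ωB97M-V/def2-TZVP//B3LYP-D3(BJ)/def2-SVP in the gas phase. The blind forecast of 49.0 kcal/mol for the barrier in electronic energy above the minimum at the reactant end of the path at ωB97M-V/def2-TZVP//B3LYP-D3(BJ)/def2-SVP in the gas phase lies 32.9 kcal/mol under the calculated value.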